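How high is the barrier to turning about the amide bond of this molecule? `c1(=O)cc(ccn1[C@@H:1](CC1CCCC1)[C:4]([NH:5][c:7]1[cH:3]c[nH]n1)=[O:2])S(=O)(C(C)C)=O` The amide carbon C4 carries O2 and C1, while N5 carries H5 and C7, a carbon of a pyrazole ring. The moving part is C4-N5. No bond forms or breaks: this is a turn around the carbon-nitrogen bond in an N-aryl amide. C1 also bears the ring nitrogen of a pyridone and a cyclopentylmethyl group. The neural network potential OrbMol v2 yielded the energies and coordinates.

The forecaster, given only the drawing and the motion, began with the groups on the axis: with H5 on the side of O2, the aryl ring lay opposite the carbonyl oxygen and pressed against C1 and its bulky pyridone and cyclopentylmethyl groups. That made the starting form the less favoured amide, so the motion was taken to run downhill, with the barrier counted from the higher well and therefore smaller than the reverse barrier. An ordinary secondary amide was judged to lose substantial resonance on twisting, but here the nitrogen lone pair was already shared with the electron-rich azole-type ring, which weakened the partial double bond. In the saddle, that lone pair could still conjugate with the ring as N5 pyramidalised. The electron-withdrawing pyridone nitrogen on C1 was thought to strengthen the resonance only a little. Strain from the ring crowding C1 was expected to ease partly on twisting, lowering the barrier further, while the reach of H5 toward the pyridone carbonyl in the end well was held to help the product more than the saddle. On these grounds the forecaster settled on a moderate barrier and a C4-N5 bond stretched toward a single bond at a pyramidal nitrogen.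

Gas-phase electronic energy is meant, counted from the first minimum. The computation gives a barrier of 13.4 kcal/mol. The path began from one initial conformer. For the barrier the forecast stood at 14.0 kcal/mol, 0.6 kcal/mol too high. End minus start comes to -0.1 kcal/mol, and the two count as level. The side of O2 is held by H5 in the form it leaves and by C7 in the form it reaches. At the transition state the torsion O2-C4-N5-H5 comes to 74°; it is about 5° in the form it leaves and about 175° in the form it reaches. In the form it leaves the torsion angle O2-C4-N5-C7 is about -175°, at the saddle point -57°, in the form it reaches about 5°. At the saddle point both groups on N5 lean toward O2, one on each face of the carbonyl plane. C4-N5 runs from 1.37 Å in the form it leaves to 1.44 Å at the transition state and to 1.36 Å in the form it reaches. The guess of 1.44 Å for the axis at the saddle point met the computed value. The angle sum at N5 moves from 360° through about 340° at the transition state to 359°. Only one of the two ways over the top was followed. At the saddle point C4-O2 reads 1.19 Å; it is 1.21 Å in the form it leaves and 1.21 Å in the form it reaches. At the saddle point C4-C1 comes to 1.52 Å; it is 1.54 Å in the form it leaves and 1.53 Å in the form it reaches. The group joined through N5-C7 turns as well. The tilt about N5-C7, counted from flat, is about 65° in the form it leaves, about 40° at the saddle and about 5° in the form it reaches. The potential imitates ωB97M-V in def2-TZVPD.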